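The forecaster's first look falls on this and nothing more: `[c:1]1([Cl:6])c(C)nn(c1C(NCc1ccc(C(C)(C)C)cc1)=O)CC.C[S-:2]>>c1(n(nc(C)[c:1]1[S:2]C)CC)C(=O)NCc1ccc(C(C)(C)C)cc1.[Cl-:6]`. The forecaster thought C1 a poor target for an anionic nucleophile. I read the drawing for myself. The substrate has a five-membered ring with two adjacent nitrogens. C1 bears Cl6. One ring neighbour of C1 carries a methyl group, and the other carries the amide carbonyl. The methanethiolate brings S2 with a formal negative charge. C1-S2 forms. C1-Cl6 breaks. As drawn, the step is an attack by an anionic nucleophile on a halogen-bearing aromatic carbon.

Now I retell the reasoning, one step at a time. The forecaster reasoned that the carboxamide gave the only real activation. It thought the pyridine-like ring nitrogen would give some further help. It judged the ring poor at holding negative charge. The forecaster expected the thiolate to bind strongly to the amide hydrogen in the gas phase. It argued that this binding would weaken as charge spread into the ring. It thought the weak activation of the ring would raise the barrier. It thought the good chloride leaving group and the soft sulfur would lower the barrier. The forecaster inferred one value for the barrier from this balance.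

The bonds come next in that reasoning. The forecaster pictured both bonds stretched at the saddle point. It expected C1-Cl6 to be lengthened but incompletely cleaved. It expected C1-S2 to stand well beyond a finished bond. It reasoned that the poorly stabilizing ring would favour such a stretched geometry.

I commit to nothing more and turn to the numbers. Behind both geometries and energies stands OrbMol v2 (a neural network potential). For the energies, gas-phase free energy (298 K and 1 atm, low modes after Grimme) is meant, counted from the two partners' complex.

I ask how high the step stands. The calculation returns a barrier of 26.1 kcal/mol. The blind guess of 32.0 kcal/mol for the barrier was 5.9 kcal/mol too high. For the whole step I note a -30.4 kcal/mol reaction energy from one end of the path to the other, the products staying together as one complex. Just one starting arrangement and conformer of the partners was followed.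

Now the geometry. For the bonds, GFN2-xTB gave the Wiberg bond orders and the charges.

I take the forming bond. The product has C1-S2 measuring 1.75 Å in the path's last minimum. The saddle point shows C1-S2 with a bond order of 0.44 at the saddle and C1-S2 at 2.26 Å at the transition state. The forecast of 2.15 Å for C1-S2 came out 0.11 Å too short.

I turn to the breaking bond. The reactant side has a C1-Cl6 separation of 1.71 Å at the path's reactant end. The saddle point shows C1-Cl6 with a bond order of 0.83 at the saddle and C1-Cl6 at 1.86 Å in the transition structure. The forecast of 2.15 Å for C1-Cl6 ended up 0.29 Å too long. The potential imitates ωB97M-V with def2-TZVPD. To agree with DFT on like steps, the energy of the saddle point was lowered by three tenths of a kcal/mol.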